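Read `C1COC([C:7](/[CH:1]=[CH:5]\[CH:8]=[CH2:6])=[O:4])O1` as drawn. C7 is a ketone carbon, doubly bonded to O4, and it carries a five-membered dioxolane ring attached through the acetal carbon. On its other side C7 is joined to C1, the start of a diene chain that runs C1, C5, C8 and ends at the methylene carbon C6. The double bond C5-C1 is drawn cis, which puts the vinyl end and the ketone on the same side of it. In the product `C1COC([C:7]2=[CH:1][CH:5]=[CH:8][CH2:6][O:4]2)O1` the atoms O4 and C6 are joined, so a six-membered ring with one oxygen has closed, and the dioxolane still hangs on C7.

The bookkeeping is short. C6-O4 forms. C8-C5 rises to a double bond, and C1-C7 rises to a double bond. C6-C8 drops to a single bond, C5-C1 drops to a single bond, and C7-O4 drops to a single bond. Nothing breaks.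

From the structures alone, the forecaster reasoned that this is a six-electron ring closure in a single motion, with no intermediate to be expected along the way. The forecaster argued that the cis double bond spares any prior isomerisation, so the cost should be that of twisting the chain and giving up some conjugation. The forecaster thought the dioxolane would be mostly a spectator. It reasoned that the closure should be close to thermoneutral, so the transition state should sit about midway. The barrier was expected to lie below that of the all-carbon closure, because the forecaster thought the carbon-oxygen bond would form more easily with help from the oxygen lone pair.

Now to the path itself, from the open chain to the ring. Two conventions are needed: unless something else is named, an energy here is an electronic energy at B3LYP-D3(BJ)/def2-SVP in the gas phase, and a barrier is counted from the minimum at the reactant end of the path, and bond orders are Wiberg bond orders in the IAO basis.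

The thing to watch is the gap between the methylene carbon and the ketone oxygen. At the start of the bond changes the calculation has this: 2% into the stretch of the path in which the bonds change, the electronic energy at B3LYP-D3(BJ)/def2-SVP in the gas phase stands at 10.7 kcal/mol above the minimum at the reactant end of the path; C6-O4 is 2.32 Å long (bond order 0.10).

Where is the top? In the computed path, the transition state lies at 43% of the stretch of the path in which the bonds change. On that placement, the blind forecast that the transition state would be central does not hold: judged by how far the bond changes have come, the transition state is early.

How high is it? The climb comes out as a barrier in electronic energy above the minimum at the reactant end of the path at B3LYP-D3(BJ)/def2-SVP in the gas phase that comes to 15.6 kcal/mol. A single-point check on the same geometries gives a barrier in electronic energy above the minimum at the reactant end of the path at ωB97M-V/def2-TZVP//B3LYP-D3(BJ)/def2-SVP in the gas phase that comes to 15.8 kcal/mol. As for the height, the blind forecast of 22.0 kcal/mol for the barrier in electronic energy above the minimum at the reactant end of the path at B3LYP-D3(BJ)/def2-SVP in the gas phase came out 6.4 kcal/mol too high.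

Next, look at the same carbon-oxygen contact close to the product end. There, 97% into the stretch of the path in which the bonds change, the electronic energy at B3LYP-D3(BJ)/def2-SVP in the gas phase stands at 0.7 kcal/mol above the minimum at the reactant end of the path; C6-O4 is 1.50 Å long (bond order 0.87).

What remains is the shape of the profile. The blind forecast that the path would run in one stage holds: the path runs in one stage.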